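Start with what is drawn. In `[H]/[N:1]=[C:6](N)/[CH:3]=[CH:4]\N` the imine nitrogen N1 carries one hydrogen and is doubly bonded to C6, which also bears an amino group. C6 is joined to C3, C3 is doubly bonded to C4, and C4 carries a second amino group. So each end of the four-atom chain N1, C6, C3, C4 is, or sits next to, a carbon that bears an amino nitrogen.

The product `N[C:6]1=[CH:3][C@@H:4](N)[NH:1]1` is a four-membered ring. C4-N1 forms as the one new bond. C3-C4 drops to a single bond, C6-C3 rises to a double bond, and C6-N1 drops to a single bond. C4 ends up as a carbon with four single bonds, holding both its amino group and the ring nitrogen. At the saddle point the reacting atoms form a ring of four atoms, the same four that make up the chain.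

The saddle point and the minima on both sides of it were optimised at one level, and the other levels are single points on those structures. Two questions are open for anyone who wants to quote a barrier for this ring closure. How high is the climb from the open chain? How much does that number move when the level is changed?

The convention comes first: the level is B3LYP-D3(BJ)/def2-SVP in the gas phase and the energies are given in electronic energy, unless something else is named; a barrier is counted from the minimum at the reactant end of the path. On the height of the climb, keeping the structures of the saddle point and of the minima on both sides as B3LYP-D3(BJ)/def2-SVP gave them, the barrier in electronic energy above the minimum at the reactant end of the path in the gas phase is 55.6 kcal/mol at B3LYP-D3(BJ)/def2-SVP, 55.5 kcal/mol at B3LYP/def2-SVP and 55.9 kcal/mol at M06-2X/def2-TZVP.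

The reaction energy is a separate matter. At the geometry's own level the calculation gives a reaction energy of 36.4 kcal/mol in electronic energy between the minima at the two ends of the path at B3LYP-D3(BJ)/def2-SVP in the gas phase. With the dispersion term left out it gives a reaction energy of 35.9 kcal/mol in electronic energy between the minima at the two ends of the path at B3LYP/def2-SVP//B3LYP-D3(BJ)/def2-SVP in the gas phase. The third level gives a reaction energy of 32.0 kcal/mol in electronic energy between the minima at the two ends of the path at M06-2X/def2-TZVP//B3LYP-D3(BJ)/def2-SVP in the gas phase.

Now the shifts of the barrier against the geometry's own level. According to the calculation, at B3LYP-D3(BJ)/def2-SVP, in electronic energy, the D3(BJ) dispersion term moves the barrier, counted from the minimum at the reactant end of the path, by 0.1 kcal/mol, which counts as about the same. For the other level, in electronic energy in the gas phase, the change from B3LYP-D3(BJ)/def2-SVP to M06-2X/def2-TZVP//B3LYP-D3(BJ)/def2-SVP moves the barrier, counted from the minimum at the reactant end of the path, by 0.3 kcal/mol, which counts as about the same.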